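Which bonds change when this carbonyl oxide meets this alcohol, and what does each side of the step look like? Let us read the step as drawn: `[CH2:5]=[O+:4][O-:7].CC(C)[OH:6]>>CC(C)[O:6][CH2:5][O:4][OH:7]`. The step drawn here, read from left to right, is an addition of the O-H bond of a single water or alcohol molecule across a carbonyl oxide, computed in the gas phase. At C5 of the carbonyl oxide `[CH2:5]=[O+:4][O-:7]` sit two hydrogens, and C5 is double-bonded to O4, which bears a formal positive charge and carries O7 with a formal negative charge. In the alcohol `CC(C)[OH:6]`, O6 holds H6 and a carbon bearing two methyl groups. The right-hand side is one molecule, `CC(C)[O:6][CH2:5][O:4][OH:7]`, a chain running from that carbon through O6, C5, O4 and O7 to H6. New on this side are the bonds C5-O6 and O7-H6. The bond O6-H6 is gone. C5-O4 drops to a single bond. The formal charges on O4 and O7 are gone as well. Each reaction energy is taken between the separate, relaxed molecules of the two sides; both levels are run on one set of geometries, from B3LYP-D3(BJ)/def2-SVP; all energies are electronic energies in the gas phase. From B3LYP/def2-SVP to B3LYP-D3(BJ)/def2-SVP this step's reaction energy goes from -51.1 kcal/mol to -54.6 kcal/mol: a shift of -3.5 kcal/mol. Over 95 counted steps of this class, the median shift is -4.5 kcal/mol, with eight of ten between -6.9 kcal/mol and -2.8 kcal/mol; this step is among those counted and lies inside that span. On a further step of the class, the reaction energy at B3LYP-D3(BJ)/def2-SVP is estimated as the one at B3LYP/def2-SVP less 4.5 kcal/mol, usually to within 2.4 kcal/mol (how far that span reaches from its median); what the margin covers is the shift's spread among the counted steps, not the error of either level. On this step: -51.1 kcal/mol less 4.5 kcal/mol gives -55.6 kcal/mol; the value computed at B3LYP-D3(BJ)/def2-SVP is -54.6 kcal/mol; the difference, 1.0 kcal/mol, is inside the margin.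

How often such an estimate holds was counted on some computed cases of the class; for further cases it may hold less often.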